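Exam question: follow the reaction `C[CH:5]=[N+:2]=[N-:3].C[C:4]#[C:7]C1CCCC1>>C[C@H:5]1[N:2]=[N:3][C:4](C)=[C:7]1C1CCCC1` from the reactant end of its path to the product end, and state where its transition state lies and what barrier has to be passed.

Two bonds have to be made: C5-C7 and N3-C4. No bond breaks outright in the drawing. C5-N2 drops to a single bond and C7-C4 drops to a double bond. N2-N3 is drawn double on both sides, so the drawing assigns it no change.

Take the structures one at a time. In `C[CH:5]=[N+:2]=[N-:3]` the chain runs from C5, which carries a methyl group and a hydrogen, through N2, with the formal positive charge, to N3, with the formal negative charge. In `C[C:4]#[C:7]C1CCCC1` the triple bond joins C4, which carries a methyl group, to C7, which carries a cyclopentyl group. The new bonds link C5 and N3, the two ends of the three-atom chain, to the two ends of the triple bond. In `C[C:4]1=[C:7](C2CCCC2)[C@@H:5](C)[N:2]=[N:3]1` the atoms C5, N2, N3, C4 and C7 make a five-membered ring, with one double bond between N2 and N3 and another between C4 and C7, and C5 is now a stereocentre bearing a methyl group and a hydrogen.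

The step drawn here, read from left to right, is a 1,3-dipolar cycloaddition of a diazo compound to an alkyne.

Two things remain to be worked out: how high the transition state stands and where it lies. The conventions come first. Unless something else is named, barriers are counted from the complex of the two partners and given in electronic energy, in the gas phase, at B3LYP-D3(BJ)/def2-SVP. The charges are IAO charges and the bond orders are of Wiberg's kind, in the IAO basis.

How high does the transition state stand? The climb to it comes out as a 19.1 kcal/mol barrier in electronic energy above the complex of the two partners at B3LYP-D3(BJ)/def2-SVP in the gas phase. Beside that figure stands a 20.8 kcal/mol barrier in electronic energy above the complex of the two partners at ωB97M-V/def2-TZVP//B3LYP-D3(BJ)/def2-SVP in the gas phase.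

Where on the path does it lie? 31% of the stretch of the path in which the bonds change lies before the transition state.

How far have the two forming bonds come at that point? At the transition state the two forming bonds stand, on average, at 25% of their change in bond order; under 40% counts as early and over 60% as late, so it is early; the per cent of the stretch measures something else, the place on the way.

Along the path the bonds change in one stage.

The bonds to look at from here on are C5-C7 and N3-C4. The point at 49% of the stretch of the path in which the bonds change has an electronic energy at B3LYP-D3(BJ)/def2-SVP in the gas phase of 13.7 kcal/mol above the complex of the two partners, with 2.06 Å for C5-C7 (bond order 0.55), 2.14 Å for N3-C4 (0.47). Next comes the point at 97% of that stretch has an energy of -34.7 kcal/mol, with 1.57 Å for C5-C7 (bond order 0.97), 1.58 Å for N3-C4 (0.97).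

At 97% of that stretch the path is not yet at its end: the energy there lies 13.6 kcal/mol above the minimum at the product end of the path. The calculation gives a reaction energy of -48.3 kcal/mol in electronic energy between the minima at the two ends of the path at B3LYP-D3(BJ)/def2-SVP in the gas phase.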